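`[H]/N=C/[NH:3]/[CH:12]=[C:11](\C)C=C>>[H]/N=C/[N@H+:3]1[CH-:12][C@@:11]1(C)C=C` and `O=[c:2]1oc[c:9]([NH2:1])[nH:6]1>>[O-][C+:2]1OC=[C:9]([NH-:1])[NH2+:6]1`: these are the first reaction and the second reaction of this note. Do the two barriers keep their order and their distance from each other on the way from electronic energy to free energy?

Structures before any energies. The first reaction starts from `[H]/N=C/[NH:3]/[CH:12]=[C:11](\C)C=C`, an open chain. At one end sits an imine nitrogen with its hydrogen, double-bonded to a carbon that carries one hydrogen and is single-bonded to N3. N3 has a hydrogen of its own and is single-bonded to C12. C12 carries one hydrogen and is double-bonded to C11. C11 bears a methyl group and a vinyl group. Read from the carbon side, the chain is a diene with N3 attached at its end; read from the nitrogen side, it is a formamidine unit with an alkenyl group on N3.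

The product is `[H]/N=C/[N@H+:3]1[CH-:12][C@@:11]1(C)C=C`. N3-C11 forms, and that closes a ring of three atoms: N3, C12 and C11. C11-C12 drops to a single bond. Nothing is drawn as breaking. N3 ends with four bonds (to its hydrogen, to the imine carbon, to C12 and to C11) and is drawn with a positive charge. C12 keeps its one hydrogen, has three bonds and is drawn with a negative charge. C11 has four different partners, namely N3, C12, the methyl group and the vinyl group, and is drawn as a stereocentre; N3 is drawn as one too. The imine end and the vinyl group are drawn unchanged. New at the end: the small ring and a pair of opposite formal charges on neighbouring ring atoms.

The second reaction starts from `O=[c:2]1oc[c:9]([NH2:1])[nH:6]1`. This is a ring of five atoms. Going round it: C9, a carbon with one hydrogen, a ring oxygen, C2, and N6, which links back to C9. C2 carries a carbonyl oxygen outside the ring. N6 carries one hydrogen. C9 carries an amino group whose nitrogen is N1, and H1 is one of the two hydrogens on N1.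

Its product is `[O-][C+:2]1OC=[C:9]([NH-:1])[NH2+:6]1`. N1-H1 breaks and N6-H1 forms. H1 moves from the nitrogen outside the ring to the ring nitrogen, and both of these nitrogens are bonded to C9. N1 is left with one hydrogen and a negative charge as drawn. N6 ends with two hydrogens and a positive charge. The drawing also splits the carbonyl group into a positive C2 and a negative oxygen, and it places a double bond between C9 and the neighbouring ring carbon. The ring of five atoms is still there at the end, with the same members.

Side by side, from the drawings alone. Both reactants are neutral and carry two nitrogen atoms with hydrogens on them; both products are drawn neutral overall with separated formal charges, and both have the same atoms as their reactants. The differences are many. One reactant is a chain, the other a ring. One reaction makes a ring, the other keeps the ring it has. One has oxygen in it, the other none. In one, a bond between two heavy atoms is made and nothing is cut; in the other, one bond is made and one is cut, and the same hydrogen sits at the end of both. On that point, one or more of the bonds that form or break in the second reaction end at a hydrogen atom, in the first reaction none does; both start from one molecule and end as one.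

Now the energies.

Each barrier is counted from the minimum at the reactant end of the path; all stand at ωB97M-V/def2-TZVP on geometries from B3LYP-D3(BJ)/def2-SVP in the gas phase.

Zero-point and thermal terms come from the frequencies at B3LYP-D3(BJ)/def2-SVP, at 298.15 K.

For the first reaction, in kcal/mol: 78.4 in electronic energy, 76.1 with zero-point energy, 75.9 as an enthalpy, 76.1 as a free energy (harmonic, 1 atm), 76.3 as a free energy (low modes after Grimme, 1 M).

From electronic energy to free energy, the second reaction's barrier in kcal/mol reads 80.0, 76.1 (zero-point energy added), 75.9 (enthalpy), 76.3 (free energy, harmonic, 1 atm), 76.3 (free energy, low modes after Grimme, 1 M).

What does the zero-point term do in each? In the calculation, zero-point energy shifts the second reaction's barrier by -3.9 kcal/mol and the first reaction's by -2.3 kcal/mol; 1.6 kcal/mol lies between the two steps, and the lower one is the second reaction's. And the step that brings in the free energy? Here the computed frequencies say that from enthalpy to free energy (harmonic, 1 atm) the first reaction's barrier shifts by +0.2 kcal/mol and the second's by +0.4 kcal/mol: the two steps are about the same.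

Where does each zero-point step stand among computed reactions of its own kind? For the ring closure, -2.3 kcal/mol is the first reaction's zero-point step; the 4,051 computed reactions from one molecule with no hydrogen among the atoms whose bonds form or break have a median of -1.8 kcal/mol, with the first tenth at -3.3 kcal/mol and the last at -0.8 kcal/mol: it lies between the two tenths. For the hydrogen shift, among the 2,900 computed reactions from one molecule with a hydrogen among the atoms whose bonds form or break the zero-point step has a median of -3.7 kcal/mol and its first and last tenth at -5.5 kcal/mol and -2.6 kcal/mol: the second reaction's, -3.9 kcal/mol, lies between these two tenths.

The fifth kind of energy also moves the standard state.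

Moving the standard state from 1 atm to 1 M leaves both free-energy barriers as they are: in each reaction one species goes in and one saddle point comes out.

Back to the opening question: the second reaction's barrier is the higher by 1.6 kcal/mol in electronic energy; in free energy (low modes after Grimme, 1 M) nothing is left of the gap: the two are equal. How often do the zero-point steps of such pairs stand this way round? For this pair, the zero-point step is the lower where a hydrogen is among the atoms whose bonds form or break, as in 81 of 100 pairs of this kind.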